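In `CN(C)C(=O)[CH:1]=[N+:9]=[N-:6].NC(=O)[CH:7]=[CH2:8]>>CN(C)C(=O)[C@@H:1]1[N:9]=[N:6][C@H:7](C(N)=O)[CH2:8]1`, the bonds to be made are C1-C8 and N6-C7. C1-N9 drops to a single bond, and C8-C7 drops to a single bond. As drawn, from left to right, this step is a 1,3-dipolar cycloaddition of a diazo compound to an alkene.

The left side holds two molecules. The diazo compound `CN(C)C(=O)[CH:1]=[N+:9]=[N-:6]` has a chain of three atoms, C1, N9 and N6, with a formal positive charge on N9 and a formal negative charge on N6; C1 bears one hydrogen and the carbonyl carbon of a dimethylamide group. Its partner `[CH2:8]=[CH:7]C(N)=O` is acrylamide, in which C8 is a methylene end and C7 bears one hydrogen and the carbonyl carbon of an amide group whose nitrogen is unsubstituted. The right side holds one molecule, `CN(C)C(=O)[C@H:1]1[CH2:8][C@@H:7](C(N)=O)[N:6]=[N:9]1`, with a formal charge on none of its atoms. Its five-membered ring runs C1, N9, N6, C7, C8 and closes back on C1, with N9 and N6 joined by a double bond. The new bond C1-C8 joins the diazo carbon to the methylene end, and the new bond N6-C7 joins the terminal nitrogen to the alkene carbon that bears the amide group. C1 and C7 are drawn as stereocentres, and C8 is a ring methylene group between them.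

Reaction energies are differences between the separate, relaxed molecules of the two sides; the geometries come from B3LYP-D3(BJ)/def2-SVP and stay the same at both levels; the comparison is of electronic energies in the gas phase. For this step the calculation gives a reaction energy of -33.3 kcal/mol at M06-2X/def2-TZVP and of -37.1 kcal/mol at ωB97M-V/def2-TZVP: a shift of -3.8 kcal/mol. Among the 719 steps counted for this class, shifts run from -4.9 kcal/mol to -3.6 kcal/mol in eight cases of ten, with a median of -4.3 kcal/mol; this step, one of those counted, lies inside that span. With a further step of this class in hand, take 4.3 kcal/mol off the value at M06-2X/def2-TZVP, and the result estimates its reaction energy at ωB97M-V/def2-TZVP; the margin is 0.7 kcal/mol (how far the span above reaches from its median); what the margin covers is the shift's spread among the counted steps, not the error of either level. This step by the rule: -33.3 kcal/mol less 4.3 kcal/mol comes to -37.6 kcal/mol; the value computed at ωB97M-V/def2-TZVP is -37.1 kcal/mol, a gap of 0.5 kcal/mol, inside the margin.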